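The forecaster thought at once of a cycloaddition in which a four-carbon diene chain adds across the carbonyl group of an aldehyde, closing a six-membered ring that holds one oxygen. The structures as drawn are these: partner A is `[CH2:5]=[CH:4]/[CH:6]=[CH:2]/C#N`, which bears C2, C4, C5 and C6, and partner B is `[O:7]=[CH:1]C1CC1`, which bears C1 and O7. The cyano group stands on C2, the cyclopropyl group on C1. Two bonds form, C5-C1 and C2-O7, and the product is `N#C[C@@H]1C=CC[C@H](C2CC2)O1`.

The forecaster reasoned that the cyano group depletes the diene and that an aldehyde carbonyl is a weak, polarised two-atom component. It reasoned that neither molecule is activated in the way that would complement the other, and that no acid or catalyst would help. The barrier was therefore expected to lie above that of an ordinary all-carbon cycloaddition. On the geometry, the forecaster argued that the electrophilic carbonyl carbon and the unsubstituted methylene end of the diene should make the natural leading contact, so that their distance should be the shorter of the two. The oxygen was thought to be a reluctant bond-former toward carbon, and the cyano group was expected to weaken the pull between its carbon and the oxygen. That second distance should accordingly be the longer one. The forecaster judged the reaction to be only moderately exothermic, and it concluded that the transition state should lie about midway along the path.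

The optimised saddle point is a ring of six reacting atoms in the endo arrangement, and it carries a single imaginary frequency of 622i cm-1. Within that mode, C5-C1 makes up 76% of the stretching of the two forming bonds in the imaginary mode. The carbon-carbon contact comes out with C5-C1 measuring 1.96 Å at the transition state. The forecast of 2.08 Å for C5-C1 came out 0.12 Å too long, which counts as a hit. At the other end of the ring the calculation finds C2-O7 measuring 2.04 Å. Regarding this carbon-oxygen distance, the forecast of 2.35 Å for C2-O7 came out 0.31 Å too long. For reference, the finished ring has C5-C1 measuring 1.53 Å at the product end of the path and C2-O7 measuring 1.40 Å.

How far the bonding has changed at this geometry is a separate question from the distances, and it needs a definition: by bond order is meant the Wiberg bond order in the IAO basis, by charge the IAO charge, at B3LYP-D3(BJ)/def2-SVP. On that measure, the bond order of C5-C1 at the transition state, 0.52, is larger than that of C2-O7, 0.36. The four bonds of the ring that only change their order show a bond order of 1.45 for C4-C6 at the transition state, a bond order of 1.36 for C5-C4 and a bond order of 1.40 for C6-C2, and the carbonyl has a bond order of 1.39 for C1-O7. The analysis also yields a synchronicity of 0.81 at the transition state. Averaged, the two forming bonds have made 44% of their change in bond order on average at the transition state. As to the place of the saddle point on the path, the blind forecast that the transition state would be central holds: this is a central transition state.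

The flow of charge between the two molecules can be read in the same scheme: partner A has given up 0.16 e of charge at the transition state. The frontier orbitals give the background to this, and the gap from the HOMO of partner A to the LUMO of partner B at B3LYP-D3(BJ)/def2-SVP, 6.5 eV, is larger than the gap from the HOMO of partner B to the LUMO of partner A at B3LYP-D3(BJ)/def2-SVP, 4.6 eV.

There remains the energy, and a convention comes with it: what follows is electronic energy at ωB97X-D/def2-SVP on geometries from B3LYP-D3(BJ)/def2-SVP in the gas phase wherever nothing else is named, with each barrier counted from the separated molecules. The reaction as a whole has a -23.5 kcal/mol reaction energy in electronic energy between the separate, relaxed molecules of the two sides at ωB97X-D/def2-SVP//B3LYP-D3(BJ)/def2-SVP in the gas phase. A decomposition of the climb is available, in which the electronic distortion energy of partner A at B3LYP-D3(BJ)/def2-SVP in the gas phase, 27.9 kcal/mol, is larger than that of partner B, 18.9 kcal/mol. Against these two costs stands an electronic interaction energy of -19.7 kcal/mol between the two distorted partners at the transition state at B3LYP-D3(BJ)/def2-SVP in the gas phase. The climb itself comes out as a 27.0 kcal/mol barrier in electronic energy above the separated molecules at B3LYP-D3(BJ)/def2-SVP in the gas phase. The saddle point also presents a 29.3 kcal/mol barrier in electronic energy above the separated molecules at ωB97X-D/def2-SVP//B3LYP-D3(BJ)/def2-SVP in the gas phase. On this last quantity, the blind forecast of 28.0 kcal/mol for the barrier in electronic energy above the separated molecules at ωB97X-D/def2-SVP//B3LYP-D3(BJ)/def2-SVP in the gas phase came out 1.3 kcal/mol too low, which counts as a hit.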